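`C[B:6](C)[C@H:4]1[CH:3]=[CH:9][CH:5]=[C:2]1c1ccoc1`

B6-C3 forms and B6-C4 breaks in this reaction: `C[B:6](C)[C@H:4]1[CH:3]=[CH:9][CH:5]=[C:2]1c1ccoc1>>C[B:6](C)[C@@H:3]1[CH:4]=[C:2](c2ccoc2)[CH:5]=[CH:9]1`.

As drawn, from left to right, this step is a [1,5]-sigmatropic shift of a boryl group around a cyclopentadiene ring.

The reactant is built on a ring of five carbon atoms, and going round the ring they run C4, C3, C9, C5, C2 and back to C4. C4 is the saturated ring carbon. It bears one hydrogen and the boron atom B6, and its ring neighbours are C3 and C2. B6 carries two methyl groups besides C4 and has no formal charge. As drawn, the ring holds two double bonds, one between C3 and C9 and one between C5 and C2, with a single bond joining C9 to C5. C3, C9 and C5 each bear one hydrogen. C2 bears no hydrogen. Its substituent is a furan ring, attached through a furan carbon that has no bond to the furan oxygen. The boron group and the furan therefore start out on neighbouring ring carbons, C4 and C2.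

The new bond to boron goes to C3, the ring neighbour of C4 on the side away from C2. In the ring, C3-C9 drops to a single bond and C5-C2 drops to a single bond. C4-C2 rises to a double bond and C9-C5 rises to a double bond. No bond to a hydrogen or to a methyl group is touched, and the furan ring stays as it was. What is new in the product is that C3 is the saturated ring carbon, bearing its hydrogen and the dimethylboryl group, while C4 keeps a hydrogen and no boron. The furan on C2 now stands one ring atom away from the boron-bearing carbon.

Both barriers count from the reactant at its lowest located minimum, at B3LYP-D3(BJ)/def2-SVP, with geometries and harmonic frequencies of that level, as an ideal gas at 298.15 K and 1 atm; in this class one molecule passes through the saddle point.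

The Gibbs free energy of activation is the electronic barrier plus the changes in zero-point energy and thermal enthalpy, plus the entropy term, which is minus the temperature times the change in entropy.

In electronic energy 4.7 kcal/mol, in free energy 5.5 kcal/mol: this reaction's correction comes to +0.8 kcal/mol.

By itself the entropy term is +1.5 kcal/mol: on one molecule's way to the saddle point, translation and nearly all rotation stay as they were.

Four in five of 46 counted reactions of the class show a correction from +0.3 kcal/mol to +1.2 kcal/mol, median +0.8 kcal/mol; here it lies inside that range.

Adding 0.8 kcal/mol to the electronic barrier of each of these reactions gave the one in free energy to within 0.5 kcal/mol in at least four cases in five: the margin to keep.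

4.7 kcal/mol plus 0.8 kcal/mol makes 5.5 kcal/mol; computed: 5.5 kcal/mol; the gap, 0.0 kcal/mol, lies inside the margin.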